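In `C/[N+:2]([CH2-:1])=[CH:4]/[C:6](C)=O.CO[CH:8]=[CH2:3]>>CO[C@H:8]1[CH2:1][N:2](C)[C@H:4]([C:6](C)=O)[CH2:3]1`, N2 carries a methyl group and stands between two carbons: C1, a methylene end, and C4, which is joined to N2 by a double bond. C4 holds one hydrogen and the acetyl group, whose carbonyl carbon is C6. On the other molecule, C8 carries a methoxy group and one hydrogen, C3 is a terminal methylene, and these two carbons share a double bond. Partner A is `[CH2-:1]/[N+:2](C)=[CH:4]\[C:6](C)=O`, which bears C1, N2, C4 and C6, and partner B is `[CH2:3]=[CH:8]OC`, which bears C3 and C8. The step drawn here, read from left to right, is a 1,3-dipolar cycloaddition of an azomethine ylide to an alkene.

Two bonds form, C4-C3 and C1-C8, and both C3-C8 and N2-C4 drop to single bonds. The drawn product `CO[C@@H:8]1[CH2:3][C@@H:4]([C:6](C)=O)[N:2](C)[CH2:1]1` is a five-membered ring with one nitrogen in it. The acetyl group remains on C4, the methoxy group on C8 and the methyl group on N2. The transition state treated here has the endo shape, with the acetyl carbonyl group s-cis to the N2-C4 double bond. Throughout, charges are IAO charges and bond orders are Wiberg bond orders in the IAO basis, at B3LYP-D3(BJ)/def2-SVP.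

From the structures the forecaster expected C1 to act as the nucleophilic end of partner A, probably mistakenly, since in such an ylide that end is usually the acyl-bearing carbon, here C4. The forecaster reasoned that the conjugated acetyl group would make C4 electrophilic, which is probably also mistaken, as that group stabilises negative charge on C4 and leaves C1 as the iminium-like end. The methoxy group should push electron density onto C3 and leave C8 as the site best able to carry positive charge. The forecaster concluded that the strongest orbital pairing would join C4 with C3. It expected C4-C3 to be shorter and further along than C1-C8 at the transition state, with C1-C8 remaining long. The forecaster also thought that the acetyl group and the unequal progress of the two bonds would lower the barrier.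

The optimised saddle point, with a single imaginary frequency of 422i cm-1, has C4-C3 at 2.45 Å and C1-C8 at 2.21 Å at the transition state. The forecast of 2.20 Å for C4-C3 is 0.25 Å shorter than the calculated value. Turning to the other new bond, the forecast of 2.60 Å for C1-C8 is 0.39 Å longer than the calculated value.

How far have the bonds come at this point? The computed values are C4-C3 with a bond order of 0.26 and C1-C8 with a bond order of 0.38. The blind forecast that C4-C3 would be further along than C1-C8 at the transition state has the numbers leaning against it: they put C1-C8 ahead, though not by enough on every measure for a firm call. On average the two forming bonds stand at 32% of their change in bond order at the transition state, and this is an early transition state. Bonds already present in the reactants take part as well, among them C3-C8 with a bond order of 1.52 at the transition state, C4-C6 with a bond order of 1.14 and C1-N2 with a bond order of 1.31. Along the path the bonds change in one stage.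

Which partner gives up charge on the way to the saddle point? Partner A has given up 0.05 e of charge at the transition state, and partner B has taken up 0.05 e of charge at the transition state.

How high does the path climb? What follows is electronic energy at PBE0-D3(BJ)/def2-TZVP on geometries from B3LYP-D3(BJ)/def2-SVP in the gas phase, with each barrier counted from the separated molecules, wherever nothing else is named. The calculation arrives at a barrier of 7.9 kcal/mol above the separated molecules, in electronic energy at PBE0-D3(BJ)/def2-TZVP//B3LYP-D3(BJ)/def2-SVP in the gas phase. The blind forecast of 10.0 kcal/mol for the barrier in electronic energy above the separated molecules at PBE0-D3(BJ)/def2-TZVP//B3LYP-D3(BJ)/def2-SVP in the gas phase lies 2.1 kcal/mol over the calculated value.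

What does it cost to bend each partner into shape, and what comes back from their contact? The 13.0 kcal/mol of electronic energy to distort partner A, the 11.9 kcal/mol of electronic energy to distort partner B and the electronic interaction energy of -18.8 kcal/mol between them add up to the barrier of 6.1 kcal/mol in electronic energy above the separated molecules at B3LYP-D3(BJ)/def2-SVP in the gas phase.

The step ends at a reaction energy of -49.0 kcal/mol between the separate, relaxed molecules of the two sides, in electronic energy at PBE0-D3(BJ)/def2-TZVP//B3LYP-D3(BJ)/def2-SVP in the gas phase.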